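`Cl[C:5]1=[CH:1][C:4](=[O:9])[C:10](=[O:7])[O:3]1>>Cl[C:5]([CH:1]=[C:4]=[O:9])=[O:3].[C-:10]#[O+:7]`

`COc1ccc([C:5]2=[CH:1][C:4](=[O:9])[C:10](=[O:7])[O:3]2)cc1>>COc1ccc([C:5]([CH:1]=[C:4]=[O:9])=[O:3])cc1.[C-:10]#[O+:7]`

One class holds both reactions shown: taken from left to right as drawn, either one is a loss of carbon monoxide from a furan-2,3-dione to an alpha-oxoketene.

In the chloro member and the 4-methoxyphenyl member alike, the same ring stands on the left-hand side and the same two bonds are lost. That left-hand side is a single molecule, a five-membered ring of four carbons and one oxygen. In it, O3 links C5 to C10, C5 carries a double bond to C1, and C4 and C10 are neighbouring carbonyl carbons, with O9 on C4 and O7 on C10. The right-hand side of each member holds two molecules: an open chain in which C5, C1 and C4 stand in a row, and carbon monoxide, made up of C10 and O7.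

The bonds O3-C10 and C10-C4 break, and the ring is gone. No new pair of atoms becomes bonded. Between atoms that stay joined, O3-C5 rises to a double bond, C4-C1 rises to a double bond, C10-O7 rises to a triple bond, and C1-C5 drops to a single bond.

The one group that is changed is the group on C5: a chlorine atom in the chloro member, and in the 4-methoxyphenyl member an aryl group joined to C5 through a ring carbon. On both sides it stands directly on C5, an atom whose bonds change: on the left on the ring carbon between O3 and C1, on the right on the carbonyl carbon of the open chain. The methoxy group stands at the para position of that benzene ring, away from C5.

The four reaction energies are electronic energies, computed at B3LYP-D3(BJ)/def2-SVP; which member has the lower, that is the more negative, reaction energy is said only for differences above 1.0 kcal/mol; the four numbers rest on the structures optimised in the gas phase; for both members the reaction energy is taken between the separate, relaxed molecules of the two sides, right-hand side less left-hand side.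

The reaction energies in the gas phase are 7.3 kcal/mol (the chloro member) and 23.5 kcal/mol (the 4-methoxyphenyl member); the two differ by 16.2 kcal/mol, with the chloro member the lower.

In a conductor-like polarizable continuum model of toluene, 7.8 kcal/mol is computed as the reaction energy of the chloro member, 24.4 kcal/mol as that of the 4-methoxyphenyl member; the difference comes to 16.6 kcal/mol, and the lower value belongs to the chloro member.

The difference, the 4-methoxyphenyl member's reaction energy less the chloro member's, is itself a reaction energy: that of a formal exchange, the 4-methoxyphenyl member's reaction run forwards and the chloro member's run backwards.

Between the gas phase and the conductor-like model of toluene the shifts in reaction energy are +0.5 kcal/mol for the chloro member, +0.9 kcal/mol for the 4-methoxyphenyl member; the difference between the two changes by 0.4 kcal/mol, from +16.2 kcal/mol to +16.6 kcal/mol.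

The count for this class covers 341 pairs built from 235 reactions: the median shift of a reaction energy is 0.9 kcal/mol in size, the median change of a difference 0.2 kcal/mol; eight in ten differences change by 0.5 kcal/mol or less; a lower member is named in the gas phase in 196 pairs; in the conductor-like model of toluene that member stays lower in 190, gives way in none, and the call is too close in 6; this pair was itself counted.

Given a further pair from this class, take the difference as it stands in the gas phase and use that value in the conductor-like model of toluene: eight pairs out of ten stay within 0.5 kcal/mol; in 190 of the 196 ranked pairs the lower member stays the same; single reaction energies are shifted at least twice as much, 0.9 kcal/mol against 0.2 kcal/mol in the median; the 0.5 kcal/mol reflects how the differences scatter, not how accurate the continuum model is.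

This pair: a change of 0.4 kcal/mol in the difference, within the 0.5 kcal/mol that covers eight pairs in ten; in the gas phase as in the conductor-like model of toluene, the lower reaction energy belongs to the chloro member.

How often such an estimate holds was counted on some computed cases of the class; for further cases it may hold less often.

B3LYP-D3(BJ)/def2-SVP puts the gas-phase reaction energies too high: on the same geometries ωB97M-V/def2-TZVP gives +1.8 kcal/mol for the chloro member and +15.1 kcal/mol for the 4-methoxyphenyl member.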